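Which bonds have to be made and broken when the two molecules of `FC(F)(F)[C:1]#[N+:4][S-:2].c1coc([C:8]#[N:3])n1>>FC(F)(F)[c:1]1[n:4][s:2][c:8](-c2ncco2)[n:3]1` combine?

Two bonds have to be made, C1-N3 and S2-C8, and no link between two atoms is broken outright. The step drawn here, read from left to right, is a 1,3-dipolar cycloaddition of a nitrile sulfide to a cyano group.

The left side holds two molecules. The nitrile sulfide is a chain of three heavy atoms, C1, N4 and S2, with a triple bond C1-N4, a formal positive charge on N4 and a formal negative charge on S2. Its partner is an oxazole ring bearing a cyano group, whose triple bond is N3-C8, with C8 as the carbon and N3 as the nitrogen of that group.

The right side holds one neutral molecule, a thiadiazole: a five-membered ring of one sulfur, two nitrogen and two carbon atoms, with an oxazole ring as one of its substituents. In it, C1-N4 and N3-C8 are drawn as ring bonds, and the triple bonds of the left side are gone. S2 and N4 carry no formal charge on this side.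

At the reacting atoms, C1 bears the trifluoromethyl group and C8 bears the oxazole ring, joined through the ring carbon that lies between the ring oxygen and the ring nitrogen. S2 and N3 bear no substituent.

Each reaction energy is the difference between the separate, relaxed molecules of the two sides: what the product side has, less what the reactant side has; geometries, harmonic frequencies and energies are all computed at B3LYP-D3(BJ)/def2-SVP in the gas phase; in this class two molecules become one; each species counts as an ideal gas at 1 atm, 298.15 K. This step's reaction energy is -64.7 kcal/mol in electronic energy and -47.4 kcal/mol in free energy: a correction of +17.3 kcal/mol. The entropy term alone comes to +14.8 kcal/mol: the product is one molecule where two moved and turned freely, and that motion is now vibration; zero-point energy and thermal enthalpy make up the other +2.5 kcal/mol of the correction. Class aside, over 22,021 computed steps in which two molecules become one, none larger than 28 non-hydrogen atoms, the median of the corrections is +18.1 kcal/mol and four in five fall between +16.1 kcal/mol and +19.7 kcal/mol; a step of an unknown class can go by this: add 18.1 kcal/mol to its electronic reaction energy, give or take 2.0 kcal/mol. That margin comes from the classes counted, most of them cycloadditions, and does not hold for every class: many steps that join two molecules add only about 15 kcal/mol. Counting this class alone, 61 steps give a median correction of +17.4 kcal/mol, four in five between +16.4 kcal/mol and +18.3 kcal/mol; this step lies inside that range. Knowing the class sharpens the estimate: add 17.4 kcal/mol to the electronic reaction energy of a further step to reach the one in free energy, margin 1.0 kcal/mol, as far as that range reaches from the median; both margins are on the correction between the two kinds of energy, neither on the level's own error. For this step the count of molecules alone leads to -46.6 kcal/mol, the calculation to -47.4 kcal/mol: a gap of 0.8 kcal/mol, inside the count's margin of 2.0 kcal/mol. The class's rule on this step: -64.7 kcal/mol plus 17.4 kcal/mol gives -47.3 kcal/mol, 0.1 kcal/mol from the computed -47.4 kcal/mol, inside the class's margin of 1.0 kcal/mol; on this step the class's rule is the closer of the two.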